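On the left side of `O=c1o[cH:3][cH:2][cH:8][cH:6]1.CO/[CH:1]=[CH:7]/[N+](=O)[O-]>>CO[C@@H:1]1[C@@H:3]2OC(=O)[C@@H:6]([CH:8]=[CH:2]2)[C@H:7]1[N+](=O)[O-]`, C3 stands next to the ring oxygen and C6 next to the carbonyl carbon of the lactone, while C1 carries the methoxy group and C7 the nitro group. C6-C7 and C3-C1 are the new bonds; C8-C2 rises to a double bond and C7-C1 drops to a single bond. The step drawn here, read from left to right, is a Diels-Alder reaction of a 2-pyrone with an alkene.

How hard should the step be? The forecaster reasoned that the nitro group would lower the barrier relative to a plain alkene. It thought that the methoxy group on the same double bond would partly cancel that help. The ring was expected to be a somewhat electron-poor partner. The forecaster concluded that the step should be moderately activated and not fast.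

And how far down should the step go? The forecaster argued that trading two pi bonds for two sigma bonds should pay strongly. It expected the ring to surrender its delocalization and the alkene to lose the conjugation between its two groups. It thought that the bridged lactone would pay a further price. Those losses should leave a step that runs clearly downhill and not deeply so.

Now the climb itself. Unless something else is named, barriers are counted from the separated molecules and given in electronic energy, in the gas phase, at ωB97M-V/def2-TZVP//B3LYP-D3(BJ)/def2-SVP. For this pair the calculation gives a 23.4 kcal/mol barrier at ωB97M-V/def2-TZVP//B3LYP-D3(BJ)/def2-SVP in the gas phase, in electronic energy, above the separated molecules. As to the height of that climb, the blind forecast of 22.0 kcal/mol for the barrier in electronic energy above the separated molecules at ωB97M-V/def2-TZVP//B3LYP-D3(BJ)/def2-SVP in the gas phase turned out 1.4 kcal/mol too low, which counts as a hit.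

From where else can the climb be counted? The two partners also form a complex, and that minimum carries a 32.7 kcal/mol barrier at ωB97M-V/def2-TZVP//B3LYP-D3(BJ)/def2-SVP in the gas phase, in electronic energy, above the complex of the two partners. The distance between the two zeros comes next. Counted from the complex of the two partners the barrier in electronic energy at B3LYP-D3(BJ)/def2-SVP in the gas phase is 12.1 kcal/mol higher than counted from the separated molecules. One caution: in a basis of this size each partner borrows the other's basis functions once the two are close, which lowers the complex and the transition state by a few kcal/mol against the separated molecules (basis-set superposition).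

What do other levels make of the same structures? Keeping the structures of the saddle point and of the minima on both sides as B3LYP-D3(BJ)/def2-SVP gave them, the barrier in electronic energy above the separated molecules in the gas phase is 19.2 kcal/mol at B3LYP-D3(BJ)/def2-SVP, 25.0 kcal/mol at B3LYP-D3(BJ)/def2-TZVP, 23.4 kcal/mol at M06-2X/def2-TZVP and 23.4 kcal/mol at ωB97M-V/def2-TZVP. Within the first functional, from B3LYP-D3(BJ)/def2-SVP to B3LYP-D3(BJ)/def2-TZVP//B3LYP-D3(BJ)/def2-SVP the barrier, counted from the separated molecules, rises by 5.8 kcal/mol; both barriers are in electronic energy in the gas phase. On passing to the second functional, from B3LYP-D3(BJ)/def2-SVP to M06-2X/def2-TZVP//B3LYP-D3(BJ)/def2-SVP the barrier, counted from the separated molecules, rises by 4.2 kcal/mol; both barriers are in electronic energy in the gas phase.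

Where does the step lead? The path shows a -4.7 kcal/mol reaction energy at B3LYP-D3(BJ)/def2-SVP in the gas phase, in electronic energy, between the minima at the two ends of the path. It also shows a -12.9 kcal/mol reaction energy at ωB97M-V/def2-TZVP//B3LYP-D3(BJ)/def2-SVP in the gas phase, in electronic energy, between the minima at the two ends of the path. The two sides have a -24.9 kcal/mol reaction energy at ωB97M-V/def2-TZVP//B3LYP-D3(BJ)/def2-SVP in the gas phase, in electronic energy, between the separate, relaxed molecules of the two sides. The blind forecast of -17.0 kcal/mol for the reaction energy in electronic energy between the separate, relaxed molecules of the two sides at ωB97M-V/def2-TZVP//B3LYP-D3(BJ)/def2-SVP in the gas phase turned out 7.9 kcal/mol too high.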